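`C[C:9]1=[C:7](c2cccc(F)c2)[C@@H:1]2CC[C@H:2]1[C:6]2=[O:4]>>C[C:9]1=[CH:2]CC[CH:1]=[C:7]1c1cccc(F)c1.[C-:6]#[O+:4]`

`C[C:9]1=[C:7](F)[C@H:1]2CC[C@@H:2]1[C:6]2=[O:4]>>C[C:9]1=[CH:2]CC[CH:1]=[C:7]1F.[C-:6]#[O+:4]`

Read from left to right, both reactions drawn here are of one class: each is a cheletropic loss of carbon monoxide from a cyclic ketone to a diene.

The single change between the two structures is the group on C7. The 3-fluorophenyl member carries a benzene ring there, bonded through a ring carbon and with its fluorine meta to that carbon; the fluoro member carries a fluorine atom bonded directly to C7. The rest of the drawing is shared.

Each reactant is a bridged bicyclic ketone. A six-membered carbon ring holds one double bond and two adjacent methylene groups, and a carbonyl carbon spans two opposite ring atoms as a one-atom bridge. Those bridgehead atoms are C1 and C2, each with one hydrogen, and the bridge is C6, double-bonded to O4. The ring double bond is C7-C9, with C7 bonded to C1 and C9 bonded to C2. C9 carries a methyl group.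

In both members, C1-C6 and C2-C6 break, and no new bond joins atoms that were apart. C1-C7 rises to a double bond, C9-C2 rises to a double bond, C6-O4 rises to a triple bond, and C7-C9 drops to a single bond. The changed group therefore sits on a carbon of the new diene, next to C1, which loses its bond to C6.

The products are carbon monoxide, made up of C6 and O4, and a six-membered ring diene that keeps the methyl group, the group on C7 and the two methylene groups.

One set of geometries, from B3LYP-D3(BJ)/def2-SVP, serves both kinds of energy, and the harmonic frequencies come from there too; the numbers compared are barriers at B3LYP-D3(BJ)/def2-SVP in the gas phase; at 1.0 kcal/mol or less a gap counts as too close to call; a barrier means, for both members, the height above the reactant at its lowest located minimum; 298.15 K and 1 atm, ideal gas, are the conditions of the free energies.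

In electronic energy the barrier is 36.5 kcal/mol for the 3-fluorophenyl member and 34.0 kcal/mol for the fluoro member; between the two lies a gap of 2.5 kcal/mol, the fluoro member being the lower.

In free energy the calculation gives 33.0 kcal/mol for the 3-fluorophenyl member and 30.3 kcal/mol for the fluoro member, a gap of 2.7 kcal/mol with the fluoro member as the lower.

With the change of the kind of energy the 3-fluorophenyl member's barrier moves by -3.5 kcal/mol and the fluoro member's by -3.7 kcal/mol; the fluoro member's barrier less the 3-fluorophenyl member's makes a gap of -2.5 kcal/mol before the change and of -2.7 kcal/mol after, a move of 0.2 kcal/mol.

Among 320 counted pairs that 264 reactions of the class form, the median size of a barrier's move is 3.0 kcal/mol, that of a gap's move 0.3 kcal/mol; 0.8 kcal/mol or less is the move of eight gaps in ten; where the gap is called in electronic energy, in 131 pairs, the order holds in free energy in 111, turns in none and is too close to call in 20; this pair is among those counted.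

Should a further pair of this class come up, the gap in electronic energy carries over to free energy as it is, within 0.8 kcal/mol in eight cases of ten; against a gap's 0.3 kcal/mol, a barrier's own median move is 3.0 kcal/mol: twice as much or more; these numbers are on the change of the kind of energy alone, not on how true the harmonic treatment is.

Here the gap moves by 0.2 kcal/mol, which is within the allowance of 0.8 kcal/mol; the fluoro member has the lower barrier in electronic energy and in free energy alike: the order holds.

How often such an estimate holds was counted on some computed cases of the class; for further cases it may hold less often.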